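Question: for the step `[CH3:7][OH:4].COCC[CH:9]=[O:2]>>[CH2:7]=[O:4].COCC[CH2:9][OH:2]`, which bonds change, how high is the barrier, and where on the path does the transition state lie?

Answer. On one side stands `[CH3:7][OH:4]`: C7 carries O4, H7 and two further hydrogens, and O4 carries H4. On the other side stands `COCC[CH:9]=[O:2]`: C9 carries O2 by a double bond, one hydrogen and a chain of two methylene groups that ends in a methoxy group. Across the arrow stand `[CH2:7]=[O:4]` and `COCC[CH2:9][OH:2]`. Two bonds form, H7-C9 and H4-O2, and two break, H7-C7 and O4-H4. C7-O4 rises to a double bond, and C9-O2 drops to a single bond. As drawn, from left to right, this step is an uncatalysed transfer of two hydrogens from an alcohol to a carbonyl group.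

The forecaster reasoned that a neutral carbonyl group would take up a hydride poorly. It reasoned that a neutral alcohol carbon would give one up poorly, and the forecaster inferred a figure for the barrier from that. The forecaster judged that the exchange would be uphill overall, so the transition state should sit late. The forecaster reasoned that H4 would move along a soft coordinate, so O4-H4 should change before H4-O2. The hydride H7 would then move second, and the path should run in two stages through its single transition state.

What follows is electronic energy at B3LYP-D3(BJ)/def2-SVP in the gas phase, with each barrier counted from the complex of the two partners, wherever nothing else is named. By bond order is meant the Wiberg bond order in the IAO basis, by charge the IAO charge.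

The bonds to read on the climb are H7-C9 and H4-O2. In the calculation, the point at 25% of the stretch of the path in which the bonds change has an electronic energy at B3LYP-D3(BJ)/def2-SVP in the gas phase of 22.1 kcal/mol above the complex of the two partners, with 1.65 Å for H7-C9 (bond order 0.13), 1.46 Å for H4-O2 (0.17), 1.13 Å for H7-C7 (0.81), 0.99 Å for O4-H4 (0.70).

Where does the transition state lie? The transition state comes at 44% of the stretch of the path in which the bonds change. The blind forecast that the transition state would be late does not hold: at the transition state the four forming and breaking bonds stand, on average, at 50% of their change in bond order; under 40% counts as early and over 60% as late, so it is central; the per cent of the stretch measures something else, the place on the way.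

How high does it stand? The calculation gives a barrier that comes to 38.3 kcal/mol above the complex of the two partners, in electronic energy at ωB97M-V/def2-TZVP//B3LYP-D3(BJ)/def2-SVP in the gas phase. The path itself comes with a barrier that comes to 33.7 kcal/mol above the complex of the two partners, in electronic energy at B3LYP-D3(BJ)/def2-SVP in the gas phase. The blind forecast of 40.0 kcal/mol for the barrier in electronic energy above the complex of the two partners at B3LYP-D3(BJ)/def2-SVP in the gas phase turned out 6.3 kcal/mol too high.

Do H7-C9, H4-O2, H7-C7 and O4-H4 change together or one after the other? At the transition state, H7-C9, H4-O2, H7-C7 and O4-H4 are about equally far along. Concerning the sequence, the blind forecast that O4-H4 would change before H4-O2 along the path stays open: the calculation does not settle it. The forecast that the path would run in two stages does not hold: along the path the bonds change in one stage.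

The bonds to read now are H7-C7 and O4-H4. Next comes the point at 74% of the stretch of the path in which the bonds change has an electronic energy at B3LYP-D3(BJ)/def2-SVP in the gas phase of 21.4 kcal/mol above the complex of the two partners, with 1.12 Å for H7-C9 (bond order 0.82), 0.98 Å for H4-O2 (0.74), 1.71 Å for H7-C7 (0.11), 1.55 Å for O4-H4 (0.13).

The point at 74% of that stretch is not the path's end: its energy stands 12.1 kcal/mol above the minimum at the product end of the path. The step has a 9.3 kcal/mol reaction energy between the minima at the two ends of the path, in electronic energy at B3LYP-D3(BJ)/def2-SVP in the gas phase.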